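In `[CH:9]#[N+:6][O-:5]`, C9 carries one hydrogen and a triple bond to N6; N6 bears a formal positive charge and is bonded to O5, which bears a formal negative charge. In `C/[CH:2]=[N:3]/c1ccc(F)cc1`, C2 carries a methyl group and one hydrogen and is double-bonded to N3, whose other substituent is an aryl ring with fluorine para to the nitrogen; methyl and aryl are drawn on opposite sides of the double bond. The whole change as drawn is `[CH:9]#[N+:6][O-:5].C/[CH:2]=[N:3]/c1ccc(F)cc1>>C[C@@H:2]1[O:5][N:6]=[CH:9][N:3]1c1ccc(F)cc1`. As drawn, from left to right, this step is a 1,3-dipolar cycloaddition of a nitrile oxide to an imine. Two bonds form in the same step, each from an end atom of the nitrile oxide: C9-N3 at the imine nitrogen and O5-C2 at the imine carbon. N3-C2 drops to a single bond, and C9-N6, drawn triple in the nitrile oxide, is drawn double in the product. New in the product is a neutral five-membered ring, with no formal charge left on N6 or O5. C2 now bears O5 as well as N3 and is a stereocentre, drawn as one configuration; N3 now has three single bonds, one of them to C9. In the steps of this class two molecules meet at the saddle point; either barrier is a height above the separated molecules; energies, harmonic frequencies and geometries are from B3LYP-D3(BJ)/def2-SVP, each gas ideal, 1 atm, 298.15 K. From electronic to Gibbs free energy a barrier adds three changes: zero-point energy, thermal enthalpy, and entropy times minus the temperature. The electronic barrier of this step, 8.0 kcal/mol, becomes 20.6 kcal/mol in free energy: the correction amounts to +12.6 kcal/mol. +12.1 kcal/mol is the entropy term by itself: where two molecules moved and turned freely, one unit does so at the saddle point, and the rest has become vibration. Over 76 counted steps of the class: a median correction of +13.3 kcal/mol, +11.8 kcal/mol to +14.5 kcal/mol for four in five; this step's correction lies inside that range. The rule to carry over: electronic barrier plus 13.3 kcal/mol gives the barrier in free energy, within 1.5 kcal/mol for at least four in five counted steps. Here: 21.3 kcal/mol by the sum, 20.6 kcal/mol by the calculation: 0.7 kcal/mol apart, inside the margin.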